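Which groups sit at the reacting atoms as drawn? The two sides of the step are `CC[N+:8](=[CH2:2])[O-:1].O=S(=O)(c1ccc(Cl)cc1)[C:3]#[N:5]>>CC[N:8]1[CH2:2][N:5]=[C:3](S(=O)(=O)c2ccc(Cl)cc2)[O:1]1`.

As drawn, from left to right, this step is a 1,3-dipolar cycloaddition of a nitrone to a cyano group.

What is the first partner? It is the nitrone `[CH2:2]=[N+:8]([O-:1])CC`. C2 is a methylene end with two hydrogens, N8 carries the ethyl group and the positive formal charge, and O1 carries the negative formal charge.

What is the second partner? It is `[N:5]#[C:3]S(=O)(=O)c1ccc(Cl)cc1`, a cyano group with C3 as its carbon and N5 as its terminal nitrogen. C3 bears a sulfonyl group, and that group carries a para-chlorophenyl ring. N5 has no substituent.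

What stands on the product side? There is one molecule, `CC[N:8]1[CH2:2][N:5]=[C:3](S(=O)(=O)c2ccc(Cl)cc2)[O:1]1`, and it holds a ring of five atoms: N8, C2, N5, C3 and O1.

Which bonds are new? C2-N5 forms, joining the methylene end of the nitrone to the nitrogen of the cyano group. O1-C3 forms, joining the nitrone oxygen to the cyano carbon.

Which bonds are gone? No pair of atoms bonded on the left is parted on the right. C2-N8 drops to a single bond. N5-C3 is drawn as a triple bond on the left and as a double bond on the right. N8 and O1 have no formal charge in the product.

What sits at the ends of the new bonds? The sulfonyl group stands at the C3 end of O1-C3. At the ends of C2-N5, the two hydrogens on C2 are the only substituents.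

The level is B3LYP-D3(BJ)/def2-SVP in the gas phase, for geometries and harmonic frequencies too; throughout this class two molecules become one; each reaction energy is the difference between the separate, relaxed molecules of the two sides: what the product side has, less what the reactant side has; ideal gases, 1 atm for each species, 298.15 K: so the free energies are defined; the entropy term is the step's change of entropy times minus the temperature, and entropy that is lost gives that term a plus sign.

This step has an electronic reaction energy of -34.1 kcal/mol; in free energy it stands at -16.9 kcal/mol: a correction of +17.2 kcal/mol.

One molecule is left where two moved and turned freely, their lost motion now vibration: the entropy term alone comes to +14.5 kcal/mol; beside the entropy term stands +2.7 kcal/mol of zero-point energy and thermal enthalpy.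

Over 30,148 computed steps of every class in which two molecules become one (up to 28 non-hydrogen atoms), the median of the corrections is +18.1 kcal/mol and four in five fall between +16.0 kcal/mol and +19.8 kcal/mol; so the rule by the count of molecules reads, for a step of no known class: its electronic reaction energy plus 18.1 kcal/mol, with 2.1 kcal/mol as the margin. That count is mostly of cycloadditions, though, and a whole class of any kind can lie outside its margin, often at about 15 kcal/mol.

Counting this class alone, 69 steps give a median correction of +16.5 kcal/mol, four in five between +15.8 kcal/mol and +17.2 kcal/mol; this step lies at the upper end of that range.

The reaction energy in free energy of a further step of this class is estimated as its electronic reaction energy plus 16.5 kcal/mol, the margin being 0.7 kcal/mol (how far that range reaches from its median: at least four in five of the counted steps stay within that margin); both margins are on the correction between the two kinds of energy, neither on the level's own error.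

Worked on this step, the rule by the count of molecules gives -16.0 kcal/mol; the calculation has -16.9 kcal/mol; the two lie 0.9 kcal/mol apart, inside the count's margin of 2.1 kcal/mol.

By the class's rule the estimate is -34.1 kcal/mol plus 16.5 kcal/mol, or -17.6 kcal/mol: a gap of 0.7 kcal/mol to the computed -16.9 kcal/mol, inside that rule's margin of 0.7 kcal/mol; on this step the class's rule is the closer of the two.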